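`CC[O:9][C@:6]1(CO[Si](C)(C)C)[N:3]=[N:5]1`

Two bonds have to break and none has to form: C6-N3 and C6-N5, in the reaction `CC[O:9][C@:6]1(CO[Si](C)(C)C)[N:3]=[N:5]1>>CC[O:9][C:6]CO[Si](C)(C)C.[N:3]#[N:5]`. As drawn, from left to right, this step is a loss of dinitrogen from a diazirine to a carbene. The reactant `CC[O:9][C:6]1(CO[Si](C)(C)C)[N:3]=[N:5]1` contains a three-membered ring of C6, N3 and N5, with a double bond drawn between the two nitrogens. C6 is the one carbon of that ring, and it carries two substituents outside it. One is an ethoxy group, attached through O9. The other is a methylene carbon bearing a second oxygen, and that oxygen is capped by a trimethylsilyl group, whose silicon holds three methyl groups. The two nitrogens leave as `[N:3]#[N:5]`, a separate molecule in which a triple bond joins N3 and N5. The other product is `CC[O:9][C:6]CO[Si](C)(C)C`, in which C6 has two bonds, one to O9 and one to the methylene carbon, and carries no formal charge. A barrier is counted from the reactant at its lowest located minimum; every structure stays as optimised in the gas phase; a solvent model changes the energy alone; every barrier here is an electronic energy at B3LYP-D3(BJ)/def2-SVP. This step's barrier is 24.6 kcal/mol in a conductor-like polarizable continuum model of acetonitrile and 24.9 kcal/mol in the SMD (solvation model based on density) continuum model of acetonitrile, and the shift is +0.3 kcal/mol. Taking the 105 counted steps of the class together, the same change of model shifts the barrier by +0.6 kcal/mol in the median, and by +0.1 kcal/mol to +1.0 kcal/mol in eight of ten; this step, itself counted, lies within that span. For a further step that belongs to this class, its barrier in the conductor-like model of acetonitrile plus 0.6 kcal/mol stands for the one in the SMD model of acetonitrile; the margin on that is 0.5 kcal/mol, the farthest that the span runs from its median; what the margin covers is the shift's spread among the counted steps, not a model's error; with 0.5 kcal/mol of margin on 0.6 kcal/mol, eight cases of ten share the sign of the shift, while its size runs from +0.1 kcal/mol to +1.0 kcal/mol. With this step's own numbers the rule reads 24.6 kcal/mol plus 0.6 kcal/mol, or 25.2 kcal/mol; computed in the SMD model of acetonitrile, the barrier is 24.9 kcal/mol; the two lie 0.3 kcal/mol apart, inside the margin; the barrier in the conductor-like model of acetonitrile, left as it is, lies just as far from the value computed in the SMD model of acetonitrile, 0.3 kcal/mol.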